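How high is the barrier in this step? Begin with the drawing, `CCc1cccc2c1[C:2](=[O:5])C[C@H](c1ccccc1)N2C.[RuH:1]<-1<-2<-3<-4<-5<-6([N](S(=O)(c7ccc(C)cc7)=O)CC[NH2:3]6)<-[cH]6[c]1(C)[cH]2[c]5([cH]3[c]64C)C>>CCc1cccc2c1[C@@H:2]([OH:5])C[C@H](c1ccccc1)N2C.[Ru:1]1<-2<-3<-4<-5<-6([N](CC[NH:3]1)S(=O)(c1ccc(C)cc1)=O)<-[c]1([cH]2[c]6(C)[cH]3[c]5([cH]14)C)C`. An arrow shows a ligand atom that lends electrons to the metal, and arrows from neighbouring carbons stand together for one side-on hold. The source of both energies and geometries is OrbMol v2, a neural network potential. Read the metal first: Ru1 carries H1, and N3, a nitrogen bonded to Ru1, carries H3 and one further hydrogen. At the start Ru1 holds mesitylene and a tosylated ethylenediamine. The partner is a ketone: C2 bears O5 inside a six-membered ring, and that ring also holds a nitrogen with a methyl group and a carbon with a phenyl group. A benzene ring with an ethyl group on it is fused to the six-membered ring. The two molecules make up one complex at the start and at the end. What happens here is the reduction of a carbonyl group by a ruthenium hydride and the amine bound beside it. As drawn, C2-H1 and O5-H3 form, and Ru1-H1 and N3-H3 break. In the final form the ketone has become an alcohol, and C2 is a new stereocentre. This is one step of the cycle, from a complex treated as formed. In the arrangement computed, the aromatic ring on C2 faces the ring ligand of Ru1.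

The forecaster was given the drawing, the kind of step, the method and a note on the starting form, but no number. The forecaster reasoned that H1 would pass to C2 while the acidic H3 went to O5, through a six-membered ring containing Ru1 and N3. It judged that the tosyl group made its nitrogen a weak donor, which left the metal ready to accept the amido lone pair afterwards but made the hydride less forceful. It reasoned that electron-rich mesitylene helped hydride donation, and that its ring hydrogens and methyl groups could engage the arene of the ketone while adding some crowding. The forecaster judged the ketone a poor acceptor, with the ring nitrogen pushing electrons into the carbonyl and the ethyl group pressing against the approach. It expected the cost of losing that conjugation to bring a later saddle point and a less favourable step than a simple aryl ketone would give. It reasoned that the polar carbonyl would take the hydride ahead of the proton, with a strong hydrogen bond to O5 already in place. It also expected an uphill step, as the unsaturated amido complex and the alcohol gained no outside stabilisation in the gas phase.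

Now turn to the calculation. OrbMol v2 imitates ωB97M-V/def2-TZVPD; a small network trained at that level on like steps corrected its electronic energies. Electronic energies contain no zero-point energy, while a hydrogen moves in this step. The measure is gas-phase electronic energy, from the starting minimum. Here is the answer to the question: this step has a barrier of 18.0 kcal/mol. The barrier is counted from one arrangement and conformer of the partners, and a lower one is not ruled out. The second minimum sits 5.7 kcal/mol above the first, and that leaves a return barrier of 12.3 kcal/mol.

Next, look at the geometry. At the transition state the hydride lies nearer to carbon than to the metal but still bridges both, and the proton is on the move. The atoms Ru1, H1, C2, O5, H3 and N3 make up the six-membered ring of this step. Take H1 first. C2-H1 reads 1.23 Å at the top of the barrier, and Ru1-H1 is 1.93 Å at the top of the barrier. Then take H3. O5-H3 is 1.32 Å at the top of the barrier, and N3-H3 comes to 1.17 Å at the top of the barrier. O5-C2 measures 1.33 Å at the top of the barrier, and Ru1-N3 is 2.09 Å at the top of the barrier. The angle Ru1-H1-C2 measures 150° at the top of the barrier, and the angle N3-H3-O5 measures 167° at the top of the barrier. No bond lengths are given for the start and the end, as too few were checked. The path runs through to the alcohol, and it is less sure that no ion pair, with the hydride alone moved, lies on the way behind a saddle point of its own.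

Finally, set the forecast beside these results, one verdict at a time. For the barrier the guess came to 12.0 kcal/mol, 6.0 kcal/mol too low. On end minus start the forecaster named 7.0 kcal/mol, which is 1.3 kcal/mol too high. Two verdicts remain, both on H1. For C2-H1 at the transition state the guess was 1.52 Å, 0.29 Å too long. The guess for Ru1-H1 at the saddle point, 1.75 Å, came out 0.18 Å too short.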